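Let us start at the reactant end, with both molecules still as drawn. On the left of the board we have `CC[C:8]#[N+:4][N-:3]C`: an ethyl group on C8, a triple bond from C8 to the positively charged N4, and next to N4 the negatively charged N3, which carries a methyl group. On the right we have `[CH:1]#[CH:7]`, two carbons joined by a triple bond, each with one hydrogen. The product we are heading for is `CC[c:8]1[n:4][n:3](C)[cH:7][cH:1]1`, a five-membered ring.

We read the bond changes straight off the drawings. C8-C1 forms and N3-C7 forms, and these two new bonds close the ring. C8, N4 and N3 come from one molecule, C1 and C7 from the other. The ethyl group stays on C8 and the methyl group stays on N3.

So what do we want to know as we walk along the path? Where does the transition state lie? How high is the climb to it? Do the two new bonds change together or one after the other? And does the path run through in one go?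

We need conventions on the board. For the energies, what follows is electronic energy at B3LYP-D3(BJ)/def2-SVP in the gas phase wherever nothing else is named, with each barrier counted from the complex of the two partners. For the bonding, the charges are IAO charges and the bond orders are of Wiberg's kind, in the IAO basis.

Now we step onto the path near its start and look at the two gaps, C8 to C1 and N3 to C7. In the calculation, at 3% of the stretch of the path in which the bonds change the electronic energy at B3LYP-D3(BJ)/def2-SVP in the gas phase is 8.4 kcal/mol above the complex of the two partners, with C8-C1 at 2.59 Å (bond order 0.09), N3-C7 at 2.62 Å (0.09).

Next we look for the top. According to the computed path, the transition state comes at 20% of the stretch of the path in which the bonds change. Let us write down the two gaps there as well: at 20% of the stretch of the path in which the bonds change the electronic energy at B3LYP-D3(BJ)/def2-SVP in the gas phase is 10.3 kcal/mol above the complex of the two partners, with C8-C1 at 2.37 Å (bond order 0.21), N3-C7 at 2.43 Å (0.19). As for the position, judged by how far the bond changes have come, the transition state is early.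

How high is that, stated as a barrier? The climb comes out as a 10.3 kcal/mol barrier in electronic energy above the complex of the two partners at B3LYP-D3(BJ)/def2-SVP in the gas phase. On the same geometries, the second energy evaluation yields an 11.4 kcal/mol barrier in electronic energy above the complex of the two partners at ωB97M-V/def2-TZVP//B3LYP-D3(BJ)/def2-SVP in the gas phase.

Now the question of the two bonds at the top. On this point, at the transition state, C8-C1 and N3-C7 are about equally far along. We can also ask where each one passes the midpoint of its own change. For the carbon-carbon bond, C8-C1 reaches half of its change at 47% of the stretch of the path in which the bonds change. For the nitrogen-carbon bond, N3-C7 reaches half of its change at 52% of that stretch.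

On the overall shape, the path runs in one stage.

What remains is the product end. There we look at the same two contacts, now ring bonds, and at the energy beside them: at 99% of the stretch of the path in which the bonds change the electronic energy at B3LYP-D3(BJ)/def2-SVP in the gas phase is 94.8 kcal/mol below the complex of the two partners, with C8-C1 at 1.47 Å (bond order 1.24), N3-C7 at 1.41 Å (1.21).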